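The forecaster could see the structures, the bonds that change, the level of theory and the medium, and it could see no number of the calculation. The reaction as drawn is `CC(C)[C:1]1=[CH:9][C:7](=O)[C@@H:8]1F>>CC(C)/[C:1]([CH:9]=[C:7]=O)=[CH:8]/F`. As drawn, from left to right, this step is an electrocyclic ring opening of a cyclobutenone to a vinylketene. The reactant contains a four-membered ring. In it, C1 bears the isopropyl group, C7 bears the carbonyl oxygen and C8 bears the fluorine. C7-C8 breaks, C7-C9 rises to a double bond, C1-C8 rises to a double bond and C9-C1 drops to a single bond. In the drawn product, C9, C7 and the oxygen make up the ketene unit, and the fluorine stands trans to the isopropyl group.

From these structures the forecaster reasoned that the fluorine would have to turn inward as C8 rotated. It expected the filled lone pairs of the fluorine to repel the developing pi density during that motion. The forecaster argued that the inward path would also forfeit the donation that it mistakenly thought an outward-turning fluorine should receive; that fluorine is in fact the donor, giving lone-pair density to the σ* orbital of the breaking bond. Such a path should therefore cost more than the opening of an unsubstituted ring. The isopropyl group on C1 was thought to be a spectator. The forecaster reasoned that the carbonyl should help the opening in general. The forecaster thought that the stable cumulated ketene would keep the barrier from becoming extreme. It concluded that the barrier should lie above the usual value for a simple cyclobutenone. The forecaster expected C7-C8 to be stretched yet still interacting at the transition state. It judged that transition state central, and it thought that the inward fluorine should shift it only slightly toward the product.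

What follows is electronic energy at ωB97M-V/def2-TZVP on geometries from B3LYP-D3(BJ)/def2-SVP in the gas phase wherever nothing else is named, with each barrier counted from the reactant at its lowest located minimum. The calculation gives a barrier of 38.5 kcal/mol in electronic energy above the reactant at its lowest located minimum at ωB97M-V/def2-TZVP//B3LYP-D3(BJ)/def2-SVP in the gas phase, and the blind forecast of 35.0 kcal/mol for the barrier in electronic energy above the reactant at its lowest located minimum at ωB97M-V/def2-TZVP//B3LYP-D3(BJ)/def2-SVP in the gas phase was 3.5 kcal/mol too low. The step as a whole has a reaction energy in electronic energy between the separate, relaxed molecules of the two sides at ωB97M-V/def2-TZVP//B3LYP-D3(BJ)/def2-SVP in the gas phase that comes to -0.6 kcal/mol. The path has a single stage, and the saddle point has a single imaginary frequency of 627i cm-1.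

The geometry of the ring bond comes next, and the path opens with C7-C8 measuring 1.57 Å at the reactant end of the path. Then comes C7-C8 measuring 2.12 Å at the transition state, and the forecast of 2.12 Å for C7-C8 was exactly right, which counts as a hit. The charges are IAO charges and the bond orders are of Wiberg's kind, in the IAO basis, at B3LYP-D3(BJ)/def2-SVP. The two carbons of the breaking bond start with a charge of 0.35 e on C7 at the reactant end of the path and a charge of 0.12 e on C8. Then come a charge of 0.40 e on C7 at the transition state and a charge of 0.04 e on C8. The optimised structure has a bond order of 0.40 for C7-C8 and a bond order of 1.35 for C7-C9. Beside these stand a bond order of 1.30 for C1-C8 and a bond order of 1.37 for C9-C1. C7-C8 has covered 59% of the way to its product bond order. On the question of position, the blind forecast that the transition state would be central holds: the transition state is central.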